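`CC[C:2]#[N+:8][CH2-:1].CCO[C:3]#[CH:7]>>CCO[C:3]1=[CH:7][CH2:1][N:8]=[C:2]1CC`

`CC[C:2]#[N+:8][CH2-:1].CC[C:3]#[CH:7]>>CC[C:2]1=[N:8][CH2:1][CH:7]=[C:3]1CC`

As drawn, from left to right, either reaction is a 1,3-dipolar cycloaddition of a nitrile ylide to an alkyne.

The ethoxy member and the ethyl member differ at one position: C3 of the alkyne carries an ethoxy group, bound through its oxygen atom, in the ethoxy member and an ethyl group in the ethyl member. C3 is itself a reacting atom, one that gains a bond, and the changed group sits directly on it. The other alkyne carbon, C7, carries a hydrogen atom in each reaction. The nitrile ylide is the same molecule in both: its methylene end, C1, is joined to N8, and N8 is joined by a triple bond to C2, which carries an ethyl group. C1 bears the formal negative charge and N8 the formal positive charge. Two bonds form in each reaction: C2-C3 and C1-C7. No bond is drawn as breaking. C3-C7 drops to a double bond, and the carbon-nitrogen triple bond of the ylide is drawn as a double bond in the product. Each product is a five-membered ring holding one nitrogen atom and two double bonds. Its ring runs C2, C3, C7, C1, N8. The product of the ethoxy member has an ethoxy group on C3 and an ethyl group on C2; that of the ethyl member has an ethyl group on each.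

Every barrier below is an electronic energy in the gas phase; gaps of 1.0 kcal/mol or less are left uncalled; the zero of both barriers is the separated molecules; the energies at both levels rest on the geometries optimised at B3LYP-D3(BJ)/def2-SVP.

The ethoxy member comes to a barrier of 4.5 kcal/mol at B3LYP-D3(BJ)/def2-SVP, the ethyl member to one of 6.1 kcal/mol; the gap is 1.6 kcal/mol, and the lower barrier is the ethoxy member's.

At ωB97M-V/def2-TZVP the calculation gives 6.9 kcal/mol for the ethoxy member and 8.5 kcal/mol for the ethyl member; between the two lies a gap of 1.6 kcal/mol, the ethoxy member being the lower.

The ethoxy member's barrier moves by +2.4 kcal/mol from B3LYP-D3(BJ)/def2-SVP to ωB97M-V/def2-TZVP, the ethyl member's by +2.4 kcal/mol; the gap, the ethyl member's barrier less the ethoxy member's, stays at +1.6 kcal/mol: unchanged to the tenth.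

Taking the counted pairs of the class together, 242 pairs of 245 reactions, the median size of a barrier's move is 2.7 kcal/mol, that of a gap's move 0.4 kcal/mol; 0.7 kcal/mol or less is the move of eight gaps in ten; 167 of the pairs have a gap that is called at B3LYP-D3(BJ)/def2-SVP: at ωB97M-V/def2-TZVP the order is kept in 131 of these, turned round in none and too close to call in 36; this pair is one of those counted.

When a further pair of the class is taken up, the gap at ωB97M-V/def2-TZVP is usually found within 0.7 kcal/mol of the gap at B3LYP-D3(BJ)/def2-SVP; the barriers themselves move at least twice as far: 2.7 kcal/mol in the median against 0.4 kcal/mol; how true either level is lies outside these numbers.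

Here the gap moves by 0.0 kcal/mol, which is within the allowance of 0.7 kcal/mol; the order of the two holds, with the ethoxy member the lower at B3LYP-D3(BJ)/def2-SVP as at ωB97M-V/def2-TZVP.

How often such an estimate holds was counted on some computed cases of the class; for further cases it may hold less often.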